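`Clc1ccc([C:7]2=[CH:9][CH2:4][CH:2]=[CH:10][CH2:5]2)cc1`

H4-H5 has to be made, and H4-C4 and C5-H5 have to be broken, in `Clc1ccc([C:7]2=[CH:9][CH2:4][CH:2]=[CH:10][CH2:5]2)cc1>>Clc1ccc(-[c:7]2[cH:9][cH:4][cH:2][cH:10][cH:5]2)cc1.[H][H]`. As drawn, from left to right, this step is a loss of dihydrogen from a cyclohexa-1,4-diene to an arene.

What is the reactant? It is a six-membered carbocycle, walked round as C7, C9, C4, C2, C10, C5, with double bonds between C7 and C9 and between C2 and C10. A para-chlorophenyl group stands on C7, and C9, C2 and C10 each carry one hydrogen.

Where do the two departing hydrogens stand? H4 is on C4 and H5 is on C5. Both carbons are ring methylene carbons, each bearing one further hydrogen, and they lie opposite each other in the ring. C4 is flanked by C9 and C2, and C5 by C10 and C7. C5 is the neighbour of the aryl-bearing carbon C7; C4 is not.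

What does the step make? H4 and H5 leave as a molecule of dihydrogen, `[H][H]`, and the ring is a new benzene ring in the biaryl `Clc1ccc(-[c:7]2[cH:9][cH:4][cH:2][cH:10][cH:5]2)cc1`, where C4 and C5 each bear one hydrogen.

Counted from the reactant at its lowest located minimum: electronic energies, gas phase, geometries from B3LYP-D3(BJ)/def2-SVP throughout. This step's barrier reads 46.0 kcal/mol at B3LYP-D3(BJ)/def2-SVP and 46.2 kcal/mol at B3LYP-D3(BJ)/def2-TZVP, a move by +0.2 kcal/mol. For that change the class's median is +0.4 kcal/mol over 100 steps computed alike; eight of ten lie between +0.2 kcal/mol and +0.6 kcal/mol; this step lies at the lower edge of that span. What to allow for on a next step of this class computed alike: 0.2 kcal/mol around the barrier at B3LYP-D3(BJ)/def2-SVP with the class's median added, as in eight of ten or more of these steps. With nothing added this step's barriers at B3LYP-D3(BJ)/def2-SVP and at B3LYP-D3(BJ)/def2-TZVP lie 0.2 kcal/mol apart; once the median is added the distance is 0.2 kcal/mol (the sum: 46.4 kcal/mol): within the allowance. This step is one of the 100 steps counted.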